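Notes to self on the ring contraction `C[C:9]1=[C:1](N)[C:2](=O)[CH:7]=C1>>C[C:9]1([C:1](N)=[C:2]=O)C=[CH:7]1`. Start with what sits where in the reactant `C[C:9]1=[C:1](N)[C:2](=O)[CH:7]=C1`. It is a ring of five carbons. C9 carries the methyl group, C1 next to it carries the amino group, and C2 is the carbonyl carbon. C7 is a ring carbon with one hydrogen, bonded to C2 on one side and to the unlabelled ring carbon on the other, and that unlabelled carbon is joined to C9.

In the product `C[C:9]1([C:1](N)=[C:2]=O)C=[CH:7]1` C7 has changed partners. C2-C7 breaks and C9-C7 forms. C9, C7 and the unlabelled carbon then make a ring of three atoms that keeps one double bond. As drawn, C1-C9 drops to a single bond and C2-C1 rises to a double bond, which leaves C2 doubly bonded both to C1 and to oxygen. Nothing is added and nothing leaves. The reacting atoms C9, C1, C2 and C7 form a ring of four atoms at the transition state.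

What would one guess from the drawings alone? The forecaster reasoned that the product joins two destabilised motifs while the reactant should profit from conjugation with the amino group. It reasoned that the step should therefore cost energy, and that the transition state should look like the product. On sequence, the forecaster argued that the amino group and the oxygen should assist the cleavage of C2-C7, so that this cleavage would run ahead. It thought that C9-C7 could close only once C7 had been released. The forecaster pictured no intermediate, so the path should be a single stage. It also expected a demanding barrier and committed to a value for it.

Conventions before any number: what follows is electronic energy at B3LYP-D3(BJ)/def2-SVP in the gas phase wherever nothing else is named, with each barrier counted from the minimum at the reactant end of the path. Also, the bond orders are of Wiberg's kind, in the IAO basis and the charges are IAO charges.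

Now walk the path from the reactant end, watching the two bonds at C7. The point to note down near the start: 26% into the stretch of the path in which the bonds change, the electronic energy at B3LYP-D3(BJ)/def2-SVP in the gas phase stands at 62.2 kcal/mol above the minimum at the reactant end of the path; C9-C7 is 2.06 Å long (bond order 0.12), C2-C7 is 1.79 Å long (0.78).

Next, the position of the top. The transition state lies at 68% of the stretch of the path in which the bonds change. As for its character, the blind forecast that the transition state would be late holds: judged by how far the bond changes have come, the transition state is late.

Then look near the product end, again at C7 and its two partners: 97% into the stretch of the path in which the bonds change, the electronic energy at B3LYP-D3(BJ)/def2-SVP in the gas phase stands at 78.7 kcal/mol above the minimum at the reactant end of the path; C9-C7 is 1.57 Å long (bond order 0.88), C2-C7 is 2.44 Å long (0.05).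

Does either bond at C7 set the pace? C2-C7 is half changed at 51% of the stretch of the path in which the bonds change, and C9-C7 is half changed at 59% of that stretch. The blind forecast that C2-C7 would change before C9-C7 along the path has the numbers leaning in its favour: they put C2-C7 ahead, though not by enough on every measure for a firm call.

Concerning the number of stages, the forecast that the path would run in one stage holds: the path runs in one stage.

Last, the height of the climb. For the path itself the calculation finds a barrier in electronic energy above the minimum at the reactant end of the path at B3LYP-D3(BJ)/def2-SVP in the gas phase that comes to 88.9 kcal/mol. A single-point energy on the same geometries yields a barrier in electronic energy above the minimum at the reactant end of the path at ωB97M-V/def2-TZVP//B3LYP-D3(BJ)/def2-SVP in the gas phase that comes to 87.0 kcal/mol. Against the first of these values, the blind forecast of 55.0 kcal/mol for the barrier in electronic energy above the minimum at the reactant end of the path at B3LYP-D3(BJ)/def2-SVP in the gas phase was 33.9 kcal/mol too low.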